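The question is how high the barrier of the step `C(F)(F)(F)CO[C@@]([NH+:3]1CCCC1)([O-:1])[C@@H]1C[C@H](NC(N1)=O)CO.[nH:5]1cccc[c:6]1=[O:10]>>C1(=O)N[C@@H](C[C@H](N1)[C@@]([N:3]1CCCC1)(OCC(F)(F)F)[OH:1])CO.c1[c:6]([n:5]ccc1)[OH:10]` stands and how long N3-H3 and H3-O10 are at its transition state.

The forecaster thought that charge separation across the tetrahedral carbon should be very costly in the gas phase. It reasoned that the alkoxide oxygen O1 should be a strong base. The forecaster expected the trifluoroethoxy group to temper that basicity a little. It reasoned that the ammonium proton should be acidic because N3 sits on a carbon bearing two oxygens. The forecaster judged that neutralising both charges should release a great deal of energy even after paying for the hydroxypyridine tautomer. It concluded that the step should be strongly downhill. The two transfers were expected to be concerted but asynchronous. The forecaster reasoned that the transfer of H5 to O1 should have the strongest driving force. It expected O10 to become more basic and to stretch N3-H3 in that way. The forecaster pictured H3 as sitting nearer N3 than O10 in the transition structure. For the barrier, the forecaster reasoned that losing the zero-point energy of the stretching modes should lower it and that the tightening of the partners should add a small free-energy cost.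

As drawn, the substrate carries O1 with a negative charge and N3 with a positive charge on one carbon, which also bears the trifluoroethoxy group. N3 sits in a five-membered ring and bears H3. The pyridone has a six-membered ring with H5 on N5 and O10 on C6. Two bonds form, O1-H5 and H3-O10, and two break, N3-H3 and N5-H5.

What happens here is a proton relay by way of 2-pyridone which converts a zwitterionic tetrahedral adduct into the neutral form.

Behind both geometries and energies stands a neural network potential named OrbMol v2.

The zero is the path's first minimum, in gas-phase free energy (1 atm, 298 K, low modes after Grimme); at the start of the path the molecules lie together as a single complex.

This step has a reaction energy of -1.0 kcal/mol from start to end of the path, with the products still together as one complex. At this level and from this zero, the step is less downhill than forecast. It faces a barrier of 1.0 kcal/mol. The blind guess of 4.0 kcal/mol for the barrier lies 3.0 kcal/mol over the calculated value. The barrier counts from one conformer and arrangement of the partners, and a lower one may exist.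

The geometry comes next, and with it the bonds around H5. The Wiberg bond orders are those of GFN2-xTB. The bond to N5 shows N5-H5 of length 1.05 Å at the reactant end and an N5-H5 distance of 1.35 Å at the transition state. On the oxygen side the optimised structures have O1-H5 at 0.99 Å at the path's product end and an O1-H5 distance of 1.15 Å at the saddle. The bond orders of this pair are a bond order of 0.50 for O1-H5 and a bond order of 0.36 for N5-H5. In the pyridone ring the saddle point has a bond order of 1.37 for O10-C6. Around H3 the bond orders are a bond order of 0.70 for N3-H3 and a bond order of 0.20 for H3-O10.

The remaining question is the two lengths around H3. The calculation returns an N3-H3 distance of 1.04 Å in the path's first minimum and an N3-H3 distance of 1.10 Å at the saddle point. The forecast of 1.17 Å for N3-H3 is 0.07 Å longer than the calculated value. On the oxygen side of H3 the computed structures show H3-O10 at 1.01 Å at the end of the path and an H3-O10 distance of 1.48 Å at the saddle point. The guess of 1.38 Å for H3-O10 is 0.10 Å shorter than the calculated value. The potential stands in for ωB97M-V/def2-TZVPD. The energy of the saddle point was lowered by three tenths of a kcal/mol, a correction fitted to DFT on like steps.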